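`CN1[CH2:9][CH:7]=[C:8](Cc2ccccc2)[CH2:1]1>>Cn1[cH:9][cH:7][c:8](Cc2ccccc2)[cH:1]1.[H][H]`

`CN1[CH2:9][CH:7]=[CH:8][CH2:1]1>>Cn1[cH:9][cH:7][cH:8][cH:1]1.[H][H]`

The two reactions drawn here belong to one class: read from left to right, each is a loss of dihydrogen from a five-membered ring (a 1,4-elimination across the ring).

A single group separates the two structures: the benzyl member carries a benzyl group on C8, and the hydrogen member carries a hydrogen atom on that carbon. Each reactant is a five-membered ring of one nitrogen and four carbons, with a methyl group on the nitrogen. Going round the ring from the nitrogen, the atoms run C9, C7, C8 and C1, and C1 closes the ring back to the nitrogen. C9 and C1 are methylene carbons, and C7 and C8 share the ring's double bond. In both members, H9-H1 forms, while H9-C9 and C1-H1 break. Within the ring, C9-C7 and C8-C1 each rise to a double bond, and C7-C8 drops to a single bond. C8 is neither of the two carbons that give up a hydrogen: it is bonded directly to C1, which gives up H1, and stands two bonds away from C9, which gives up H9. The products of each member are dihydrogen and a pyrrole ring with its methyl group on the nitrogen, and the group on C8 stays in place.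

One set of geometries, from B3LYP-D3(BJ)/def2-SVP, serves both levels; gaps of 1.0 kcal/mol or less are left uncalled; a barrier means, for both members, the height above the reactant at its lowest located minimum; electronic energy and the gas phase hold for every barrier here. At B3LYP-D3(BJ)/def2-SVP one finds a barrier of 46.2 kcal/mol for the benzyl member and of 45.2 kcal/mol for the hydrogen member: 1.0 kcal/mol apart, and so too close to call. The benzyl member's barrier stands at 48.5 kcal/mol and the hydrogen member's at 47.4 kcal/mol at ωB97M-V/def2-TZVP: the two lie 1.1 kcal/mol apart, and the hydrogen member has the lower barrier. Going from B3LYP-D3(BJ)/def2-SVP to ωB97M-V/def2-TZVP, the barrier of the benzyl member moves by +2.3 kcal/mol, that of the hydrogen member by +2.2 kcal/mol; with its sign, as the hydrogen member's barrier less the benzyl member's, the gap reads -1.0 kcal/mol and then -1.1 kcal/mol: a move of 0.1 kcal/mol. For the 213 pairs counted in this class, which 178 reactions make up, the same change of level moves a barrier by 2.7 kcal/mol in the median and a pair's gap by 0.1 kcal/mol, sizes without sign; eight of ten gaps move by 0.3 kcal/mol or less; the order that is called at B3LYP-D3(BJ)/def2-SVP, in 60 pairs, stands at ωB97M-V/def2-TZVP in 56, is turned round in none and is too close to call in 4; this pair is one of those counted. Where a further pair of the class comes in, the gap at ωB97M-V/def2-TZVP is estimated as the gap at B3LYP-D3(BJ)/def2-SVP, plus or minus 0.3 kcal/mol in eight cases of ten; against a gap's 0.1 kcal/mol, a barrier's own median move is 2.7 kcal/mol: twice as much or more; none of these numbers says how accurate either level is. With 0.1 kcal/mol, the move of this pair's gap lies within the 0.3 kcal/mol that eight of ten keep; too close to call at B3LYP-D3(BJ)/def2-SVP, the pair's order is called at ωB97M-V/def2-TZVP: the hydrogen member has the lower barrier.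

How often such an estimate holds was counted on some computed cases of the class; for further cases it may hold less often.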